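`[CH2:8]=[O+:5][O-:6].CC(C)(C)[OH:2]>>CC(C)(C)[O:2][CH2:8][O:5][OH:6]`

`[CH2:8]=[O+:5][O-:6].[OH2:2]>>[CH2:8]([O:5][OH:6])[OH:2]`

The pair shown is made of two reactions of a single class: each time, from left to right as drawn, an addition of the O-H bond of a single water or alcohol molecule across a carbonyl oxide, computed in the gas phase.

The carbonyl oxide on the left-hand side is the same in the tert-butyl member and the hydrogen member: a chain of C8, O5 and O6, with a double bond between C8 and O5, a positive charge on O5 and a negative charge on O6. Its partner on the left-hand side is tert-butyl alcohol in the tert-butyl member and water in the hydrogen member, each with H2 on O2. The right-hand side of each reaction is one neutral molecule, in which C8 carries O2 and the chain of O5, O6 and H2. The bond changes are the same in both: C8-O2 forms, O6-H2 forms, O2-H2 breaks, and C8-O5 drops to a single bond. The one group changed is the group on O2: tert-butyl in the tert-butyl member, hydrogen in the hydrogen member. On both sides it sits directly on O2, an atom whose bonds change.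

Neither the level nor the medium changes: each number is a reaction energy at B3LYP-D3(BJ)/def2-SVP in the gas phase; both reaction energies are defined alike: the difference between the separate, relaxed molecules of the two sides, with the left-hand side subtracted; which member has the lower, that is the more negative, reaction energy is said only for differences above 1.0 kcal/mol; the four numbers rest on the structures optimised at B3LYP-D3(BJ)/def2-SVP, on which the harmonic frequencies are computed at the same level; the conditions behind a free energy are an ideal gas at 1 atm for each molecule, and 298.15 K; a product that is one molecule has less free motion than the two reactants had, and only the free energy counts that loss of entropy.

The reaction energies in electronic energy are -52.7 kcal/mol (the tert-butyl member) and -53.7 kcal/mol (the hydrogen member); the two differ by 1.0 kcal/mol: too close to call.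

Taken in free energy, the reaction energy is -37.4 kcal/mol in the tert-butyl member's case and -39.1 kcal/mol in the hydrogen member's, so that the hydrogen member lies 1.7 kcal/mol lower.

Subtracting the tert-butyl member's reaction energy from the hydrogen member's gives the energy of a formal exchange: the hydrogen member's reaction forwards, the tert-butyl member's backwards.

Between electronic energy and free energy the shifts in reaction energy are +15.3 kcal/mol for the tert-butyl member, +14.6 kcal/mol for the hydrogen member; with its sign, the difference is -1.0 kcal/mol before and -1.7 kcal/mol after the change, 0.7 kcal/mol apart.

In this class, where 132 pairs of 95 reactions are counted, by size, reaction energies shift by 15.4 kcal/mol in the median and differences change by 0.7 kcal/mol; eight in ten differences change by no more than 1.6 kcal/mol; 87 pairs can be ranked in electronic energy, and in free energy the ranking is unchanged in 79, reversed in 1 and lost, as too close, in 7; the pairs counted for the class include this pair.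

In the case of one more pair from this class, take the difference in free energy to be its value in electronic energy: within 1.6 kcal/mol of that value eight times out of ten; the lower member stays the lower in 79 of 87 pairs that can be ranked; single reaction energies are shifted at least twice as much, 15.4 kcal/mol against 0.7 kcal/mol in the median; whether the harmonic treatment is right in itself, these counts do not say.

Carried over unchanged, this pair's difference would be off by 0.7 kcal/mol, within the 1.6 kcal/mol allowed; the call is too close in electronic energy; in free energy the lower reaction energy belongs to the hydrogen member.

How often such an estimate holds was counted on some computed cases of the class; for further cases it may hold less often.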